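The question: what stands on the two sides of this step, and which bonds between its named atoms differ?

Next to the reacting atoms, the drawing `COC(=O)Cc1cc[n:6]cc1.C[C:3](=[O:1])[O:8][OH:4]>>COC(=O)Cc1cc[n+:6]([O-:4])cc1.C[C:3]([OH:1])=[O:8]` shows two ring carbons bearing hydrogen on either side of the nitrogen N6, and a carbonyl carbon C3 bearing the peroxide link O8-O4, with H4 at its open end on O4.

As drawn, from left to right, this step is an oxidation of a pyridine at nitrogen to its N-oxide by a peracid.

The left side holds two molecules. The first, `COC(=O)Cc1cc[n:6]cc1`, is a pyridine carrying an ester side chain. Its ring has six atoms, five carbons and one nitrogen. At the ring carbon opposite N6 stands a methylene group, and this methylene carries the ester group, whose single-bonded oxygen bears a methyl group. N6 bears no hydrogen and no formal charge. The second, `C[C:3](=[O:1])[O:8][OH:4]`, is the peracid: C3 bears a methyl group, a double bond to O1 and a single bond to O8.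

The right side also holds two molecules. The first, `COC(=O)Cc1cc[n+:6]([O-:4])cc1`, is the N-oxide of that pyridine: N6 carries a formal positive charge, and O4, bonded to N6 alone, carries a formal negative charge. The second, `C[C:3](=[O:8])[OH:1]`, is acetic acid: C3 bears a double bond to O8 and a single bond to O1, and O1 bears the former H4.

O4 passes from O8 to N6: O4-O8 breaks and N6-O4 forms. H4 passes from O4 to O1: O4-H4 breaks and H4-O1 forms. C3-O1 drops to a single bond, and O8-C3 rises to a double bond.

Each reaction energy is taken between the separate, relaxed molecules of the two sides; the geometries come from B3LYP-D3(BJ)/def2-SVP and stay the same at both levels; electronic energies in the gas phase are used throughout.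

The reaction energy of this step is -25.7 kcal/mol at B3LYP-D3(BJ)/def2-SVP, -24.5 kcal/mol at B3LYP-D3(BJ)/def2-TZVP; the shift is +1.2 kcal/mol.

Over 58 counted steps of this class, the median shift is +1.0 kcal/mol and eight of ten fall between +0.8 kcal/mol and +1.5 kcal/mol; among those counted, this step lies inside that span.

With a further step of this class in hand, the estimate of the reaction energy at B3LYP-D3(BJ)/def2-TZVP is the value at B3LYP-D3(BJ)/def2-SVP plus 1.0 kcal/mol, give or take 0.5 kcal/mol, as far as that span reaches from the median; that margin is on the change of level alone.

For this step the rule yields -25.7 kcal/mol plus 1.0 kcal/mol, that is -24.7 kcal/mol, against -24.5 kcal/mol at B3LYP-D3(BJ)/def2-TZVP; the two values lie 0.2 kcal/mol apart, inside the margin; the rule aside, 1.2 kcal/mol separates the value at B3LYP-D3(BJ)/def2-SVP from the value at B3LYP-D3(BJ)/def2-TZVP.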